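The forecaster thought of the two saturated ring carbons before anything else. The step as drawn is `COCN1[CH2:5][CH:3]=[CH:4][CH2:8]1>>COCn1[cH:5][cH:3][cH:4][cH:8]1.[H][H]`. The step drawn here, read from left to right, is a loss of dihydrogen from a five-membered ring (a 1,4-elimination across the ring).

What do the structures offer? The ring on the left has five atoms: the nitrogen, C5, C3, C4 and C8. A double bond joins C3 and C4, and the nitrogen carries a methoxymethyl group. H5 sits on C5 and H8 sits on C8. Two bonds break, H5-C5 and C8-H8, and one forms, H5-H8. C5-C3 and C4-C8 are single bonds on the left, and each gains double-bond character in the drawn product.

How would a reader of these structures picture the move? The forecaster pictured H5 and H8 passing to one another across the ring in a single move. It reasoned that two strong carbon-hydrogen bonds would have to loosen at once. The two hydrogens would have to come close before their new bond could repay any of that cost. The forecaster reasoned that the new ring system should ease this climb only in part. C8 and C5 were thought to be equivalent, so H5-C5 and C8-H8 should stretch equally. The forecaster pictured both bonds partly broken at the saddle point. It expected the transition state to lie in the middle of the path.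

How high is the climb? What follows is free energy (harmonic, 1 M) at ωB97M-V/def2-TZVP on geometries from B3LYP-D3(BJ)/def2-SVP in the gas phase wherever nothing else is named, with each barrier counted from the reactant at its lowest located minimum. The calculation gives a barrier in free energy (harmonic, 1 M) above the reactant at its lowest located minimum at ωB97M-V/def2-TZVP//B3LYP-D3(BJ)/def2-SVP in the gas phase that comes to 45.9 kcal/mol. The blind forecast of 47.0 kcal/mol for the barrier in free energy (harmonic, 1 M) above the reactant at its lowest located minimum at ωB97M-V/def2-TZVP//B3LYP-D3(BJ)/def2-SVP in the gas phase lies 1.1 kcal/mol over the calculated value and counts as a hit. For the step from one side to the other, the energy balance is a -6.0 kcal/mol reaction energy in free energy (harmonic, 1 M) between the separate, relaxed molecules of the two sides at ωB97M-V/def2-TZVP//B3LYP-D3(BJ)/def2-SVP in the gas phase.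

How long are the breaking bonds at the top? The path opens with H5-C5 measuring 1.12 Å at the reactant end of the path. The saddle point has H5-C5 measuring 1.51 Å at the transition state. The forecast of 1.50 Å for H5-C5 is 0.01 Å shorter than the calculated value and counts as a hit. On the other side of the ring the path opens with C8-H8 measuring 1.12 Å at the reactant end of the path. There the saddle point has C8-H8 measuring 1.49 Å at the transition state. The forecast of 1.50 Å for C8-H8 is 0.01 Å longer than the calculated value and counts as a hit. H5-C5 at the transition state, 1.51 Å, and C8-H8, 1.49 Å, are about the same. For the new bond, the saddle point has H5-H8 measuring 1.11 Å at the transition state, set beside H5-H8 measuring 0.76 Å at the product end of the path.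

What has happened to the bonding inside the ring by then? The charges are IAO charges and the bond orders are of Wiberg's kind, in the IAO basis, at B3LYP-D3(BJ)/def2-SVP. The optimised saddle point has a C5-C3 bond order of 1.21 at the transition state and a C4-C8 bond order of 1.21, beside a C3-C4 bond order of 1.67.

And the charges on the two departing hydrogens? The path opens with H5 with a charge of 0.10 e at the reactant end of the path, and the saddle point has H5 with a charge of -0.02 e at the transition state. On the other side of the ring the path opens with H8 with a charge of 0.10 e at the reactant end of the path, and the saddle point has H8 with a charge of -0.02 e at the transition state.

What is the shape of the path? The path runs in one stage. Along the path H5-C5 and C8-H8 change together. The computed saddle point has a synchronicity of 0.94 at the transition state.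

The last question is where the transition state lies. The bond order of H5-C5 at the transition state, 0.48, and that of C8-H8, 0.49, are about the same. The forming bond stands at an H5-H8 bond order of 0.39 at the transition state. H5-C5 has made 48% of its change in bond order; C8-H8 has made 47% of its change in bond order; H5-H8 has made 39% of its change in bond order. On average the three forming and breaking bonds stand at 45% of their change in bond order. The blind forecast that the transition state would be central holds: the transition state is central.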